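Student: When somebody quotes the barrier of this rearrangement, which number do they mean?

Tutor: Look at the drawn molecule, `CC(C)(C)O[C@H:2]([CH2:5][CH:7]=[CH2:8])[CH:6]=[CH2:3]`. C2 carries the tert-butoxy oxygen, a vinyl group through C6 and an allyl group through C5. The six carbons C2, C6, C3, C8, C7 and C5 make up the reacting chain. C8-C3 forms between the two terminal methylene carbons and C5-C2 breaks. C2-C6 rises to a double bond and C7-C5 rises to a double bond. C6-C3 drops to a single bond and C8-C7 drops to a single bond. The product is `CC(C)(C)O/[CH:2]=[CH:6]\[CH2:3][CH2:8][CH:7]=[CH2:5]`, with the oxygen now on a doubly bonded carbon. At the transition state the reacting atoms form a ring of six atoms, a chair.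

The forecaster reasoned that a lone pair on the oxygen at C2 should weaken the breaking bond and steady the allylic radical character developing there. It expected the barrier to lie under that of the unsubstituted hexadiene. The tert-butyl part was expected to matter hardly at all. For the reaction energy, the forecaster argued that the product's internal alkene should be the more stable one, and that conjugation with the oxygen lone pair should add to this. The cis geometry was expected to cost only a small amount, so the forecaster pictured a step that releases energy.

Before any energy, the convention: the level is ωB97M-V/def2-TZVP//B3LYP-D3(BJ)/def2-SVP in the gas phase and the energies are given in electronic energy, unless something else is named; a barrier is counted from the reactant at its lowest located minimum. From that starting point the climb to the saddle point is a barrier in electronic energy above the reactant at its lowest located minimum at ωB97M-V/def2-TZVP//B3LYP-D3(BJ)/def2-SVP in the gas phase that comes to 37.9 kcal/mol. The blind forecast of 30.0 kcal/mol for the barrier in electronic energy above the reactant at its lowest located minimum at ωB97M-V/def2-TZVP//B3LYP-D3(BJ)/def2-SVP in the gas phase lies 7.9 kcal/mol under the calculated value. Across the whole step the calculation gives a reaction energy in electronic energy between the separate, relaxed molecules of the two sides at ωB97M-V/def2-TZVP//B3LYP-D3(BJ)/def2-SVP in the gas phase that comes to -3.8 kcal/mol. On that quantity, the blind forecast of -7.0 kcal/mol for the reaction energy in electronic energy between the separate, relaxed molecules of the two sides at ωB97M-V/def2-TZVP//B3LYP-D3(BJ)/def2-SVP in the gas phase lies 3.2 kcal/mol under the calculated value.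

Now the starting point of the count. Counting from the other zero yields a barrier in electronic energy above the minimum at the reactant end of the path at ωB97M-V/def2-TZVP//B3LYP-D3(BJ)/def2-SVP in the gas phase that comes to 37.9 kcal/mol.

Next, the level of theory on unchanged geometries: on the geometries optimised at B3LYP-D3(BJ)/def2-SVP, the saddle point's and those of the minima on both sides, the barrier in electronic energy above the reactant at its lowest located minimum in the gas phase comes to 31.6 kcal/mol at B3LYP-D3(BJ)/def2-SVP, 31.3 kcal/mol at B3LYP-D3(BJ)/6-31G(d), 35.9 kcal/mol at M06-2X/6-31G(d) and 37.9 kcal/mol at ωB97M-V/def2-TZVP. Against the geometry's own level, in electronic energy in the gas phase, the change from B3LYP-D3(BJ)/def2-SVP to B3LYP-D3(BJ)/6-31G(d)//B3LYP-D3(BJ)/def2-SVP moves the barrier, counted from the reactant at its lowest located minimum, by 0.3 kcal/mol, which counts as about the same. With the other functional, in electronic energy in the gas phase, the change from B3LYP-D3(BJ)/def2-SVP to M06-2X/6-31G(d)//B3LYP-D3(BJ)/def2-SVP raises the barrier, counted from the reactant at its lowest located minimum, by 4.3 kcal/mol.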